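Two molecules stand on the left of `Fc1cccc([C:9]#[N+:1][S-:2])c1.CS[CH:5]=[CH2:6]>>CS[C@@H:5]1[S:2][N:1]=[C:9](c2cccc(F)c2)[CH2:6]1`. In the first, C9 carries a phenyl ring with a fluorine atom meta to it, and a triple bond joins C9 to N1, which bears a formal positive charge. S2, bonded to N1, bears a formal negative charge and nothing else. In the second, C5 carries a methylthio group and C6 is the methylene end of the double bond C6-C5.

What must change between the two sides? Two bonds form, C9-C6 and S2-C5. C6-C5 drops to a single bond, and C9-N1 is drawn as a double bond on the right. The product `CS[C@H]1CC(c2cccc(F)c2)=NS1` holds a five-membered ring. As drawn, from left to right, this step is a 1,3-dipolar cycloaddition of a nitrile sulfide to an alkene.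

How high is the saddle point between these two ends, and what does a quoted barrier refer to? One saddle point carries several numbers, each correct for its own kind of energy and its own zero. What follows is electronic energy at ωB97M-V/def2-TZVP on geometries from B3LYP-D3(BJ)/def2-SVP in the gas phase wherever nothing else is named, with each barrier counted from the separated molecules. The step then faces a barrier in electronic energy above the separated molecules at ωB97M-V/def2-TZVP//B3LYP-D3(BJ)/def2-SVP in the gas phase that comes to 7.1 kcal/mol.

Which number belongs to each further kind of energy? The first stop is a barrier in electronic energy with zero-point energy above the separated molecules at ωB97M-V/def2-TZVP//B3LYP-D3(BJ)/def2-SVP in the gas phase that comes to 8.2 kcal/mol. The next is a barrier in enthalpy above the separated molecules at ωB97M-V/def2-TZVP//B3LYP-D3(BJ)/def2-SVP in the gas phase that comes to 7.7 kcal/mol. With free energy the count reaches a barrier in free energy (harmonic, 1 atm) above the separated molecules at ωB97M-V/def2-TZVP//B3LYP-D3(BJ)/def2-SVP in the gas phase that comes to 21.0 kcal/mol. Another treatment of the vibrations gives a barrier in free energy (low modes after Grimme, 1 atm) above the separated molecules at ωB97M-V/def2-TZVP//B3LYP-D3(BJ)/def2-SVP in the gas phase that comes to 21.7 kcal/mol.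

What does the choice of standard state do to these free energies? The standard state of a free energy for dissolved species is the reference at which each species is taken, a concentration of unit molarity in place of a gas pressure. That reference brings a barrier in free energy (harmonic, 1 M) above the separated molecules at ωB97M-V/def2-TZVP//B3LYP-D3(BJ)/def2-SVP in the gas phase that comes to 19.1 kcal/mol. Beside it stands a barrier in free energy (low modes after Grimme, 1 M) above the separated molecules at ωB97M-V/def2-TZVP//B3LYP-D3(BJ)/def2-SVP in the gas phase that comes to 19.8 kcal/mol.

From where is the barrier counted? The complex as zero brings a barrier in electronic energy above the complex of the two partners at ωB97M-V/def2-TZVP//B3LYP-D3(BJ)/def2-SVP in the gas phase that comes to 15.0 kcal/mol. For the free energy, the same zero brings a barrier in free energy (low modes after Grimme, 1 M) above the complex of the two partners at ωB97M-V/def2-TZVP//B3LYP-D3(BJ)/def2-SVP in the gas phase that comes to 16.3 kcal/mol.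

How far apart do the two zeros lie? Counted from the complex of the two partners the barrier in electronic energy at B3LYP-D3(BJ)/def2-SVP in the gas phase is 10.1 kcal/mol higher than counted from the separated molecules. Keep basis-set superposition in mind: with a double-zeta basis, partners that sit close use each other's basis functions, so the complex and the saddle point both come out a few kcal/mol too low relative to the separated molecules.

Where does the step lead? The step shows a reaction energy in electronic energy between the minima at the two ends of the path at B3LYP-D3(BJ)/def2-SVP in the gas phase that comes to -35.4 kcal/mol. It also shows a reaction energy in electronic energy between the minima at the two ends of the path at ωB97M-V/def2-TZVP//B3LYP-D3(BJ)/def2-SVP in the gas phase that comes to -45.4 kcal/mol.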